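How far does the barrier of the step drawn below differ from level to level when the geometries are kept and only the level of theory is changed?

The step as drawn is `O=[N+]([O-])c1ccc([C:2]#[N+:8][N-:9][C:3](c2ccccc2)=[O:5])cc1>>O=[N+]([O-])c1ccc(-[c:2]2[o:5][c:3](-c3ccccc3)[n:9][n:8]2)cc1`. C2 carries a benzene ring with a nitro group para to it, and it is triple-bonded to N8, which bears the formal positive charge. N9, with the formal negative charge, links N8 to C3. C3 carries an unsubstituted phenyl ring and is double-bonded to O5. The open chain thus runs C2, N8, N9, C3, O5, with C2 and O5 at its two ends. C2-O5 is the one new bond. The product holds a five-membered ring made of these same atoms, with the nitro-substituted ring still on C2 and the phenyl ring still on C3.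

The step drawn here, read from left to right, is a ring closure of an N-acyl nitrile imine to a 1,3,4-oxadiazole.

The saddle point and the minima on both sides were optimised at B3LYP-D3(BJ)/def2-SVP, and every other level is a single point on those geometries. How high is the barrier at that level of the geometry? What does going to each other level do to it? And what becomes of the reaction energy?

In what follows, energies are given in electronic energy at B3LYP-D3(BJ)/def2-SVP in the gas phase, unless something else is named, and a barrier is counted from the reactant at its lowest located minimum.

The shifts come one functional after another, and one basis set after another within each. To begin, set against B3LYP-D3(BJ)/def2-SVP, B3LYP/6-31G(d)//B3LYP-D3(BJ)/def2-SVP moves the barrier, counted from the reactant at its lowest located minimum, by 0.7 kcal/mol, which counts as about the same, both in electronic energy in the gas phase. With the next basis set, set against B3LYP-D3(BJ)/def2-SVP, B3LYP-D3(BJ)/def2-TZVP//B3LYP-D3(BJ)/def2-SVP moves the barrier, counted from the reactant at its lowest located minimum, by 0.1 kcal/mol, which counts as about the same, both in electronic energy in the gas phase. Turning to the next functional, set against B3LYP-D3(BJ)/def2-SVP, M06-2X/6-31G(d)//B3LYP-D3(BJ)/def2-SVP moves the barrier, counted from the reactant at its lowest located minimum, by 0.5 kcal/mol, which counts as about the same, both in electronic energy in the gas phase. With its second basis set, set against B3LYP-D3(BJ)/def2-SVP, M06-2X/def2-TZVP//B3LYP-D3(BJ)/def2-SVP raises the barrier, counted from the reactant at its lowest located minimum, by 1.9 kcal/mol, both in electronic energy in the gas phase. The remaining level brings a third functional: set against B3LYP-D3(BJ)/def2-SVP, PBE0-D3(BJ)/def2-TZVP//B3LYP-D3(BJ)/def2-SVP moves the barrier, counted from the reactant at its lowest located minimum, by 0.1 kcal/mol, which counts as about the same, both in electronic energy in the gas phase.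

What are the barriers themselves, taken in the same order? In the calculation, on the geometries optimised at B3LYP-D3(BJ)/def2-SVP, the saddle point's and those of the minima on both sides, the barrier in electronic energy above the reactant at its lowest located minimum in the gas phase comes to 6.1 kcal/mol at B3LYP-D3(BJ)/def2-SVP, 5.4 kcal/mol at B3LYP/6-31G(d), 6.0 kcal/mol at B3LYP-D3(BJ)/def2-TZVP, 6.6 kcal/mol at M06-2X/6-31G(d), 8.0 kcal/mol at M06-2X/def2-TZVP and 6.1 kcal/mol at PBE0-D3(BJ)/def2-TZVP.

The energy of the whole step remains, again level by level. The geometry's own level yields a reaction energy of -33.1 kcal/mol in electronic energy between the separate, relaxed molecules of the two sides at B3LYP-D3(BJ)/def2-SVP in the gas phase. Beside it come a reaction energy of -35.6 kcal/mol in electronic energy between the separate, relaxed molecules of the two sides at B3LYP/6-31G(d)//B3LYP-D3(BJ)/def2-SVP in the gas phase and a reaction energy of -32.3 kcal/mol in electronic energy between the separate, relaxed molecules of the two sides at B3LYP-D3(BJ)/def2-TZVP//B3LYP-D3(BJ)/def2-SVP in the gas phase. The next functional brings a reaction energy of -42.8 kcal/mol in electronic energy between the separate, relaxed molecules of the two sides at M06-2X/6-31G(d)//B3LYP-D3(BJ)/def2-SVP in the gas phase and a reaction energy of -39.1 kcal/mol in electronic energy between the separate, relaxed molecules of the two sides at M06-2X/def2-TZVP//B3LYP-D3(BJ)/def2-SVP in the gas phase. The third functional brings a reaction energy of -38.3 kcal/mol in electronic energy between the separate, relaxed molecules of the two sides at PBE0-D3(BJ)/def2-TZVP//B3LYP-D3(BJ)/def2-SVP in the gas phase.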